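The groups around the reacting atoms can be read straight off `COc1cccc([N+:7]([CH-:3][C:8](C)=[CH2:6])=[CH2:9])c1>>COc1cccc([N:7]2[CH:3]=[C:8](C)[CH2:6][CH2:9]2)c1`. N7 carries the aryl ring, which has a methoxy group meta to nitrogen, and N7 holds a formal plus charge. N7 is double-bonded to C9, a methylene end. Its other carbon neighbour, C3, carries one hydrogen and a formal minus charge. C3 is bonded to C8, and C8 bears a methyl group and a double bond to C6, the second methylene end. The starting molecule is an open chain of five atoms, C9, N7, C3, C8 and C6, with a methylene carbon at each end of it. The reaction joins those two ends: C9-C6 forms as a new carbon-carbon single bond. In the same step N7-C9 drops to a single bond, C8-C6 drops to a single bond, and C3-C8 rises to a double bond. The product is a neutral molecule with a new five-membered ring, in which C6 and C9 are now saturated carbons with two hydrogens each and N7 bears no formal charge.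

49 reactions that we have computed ourselves make up a card (a summary in numbers, counted over reactions of one class) of this reaction's class: each is, as drawn, a 1,5-electrocyclisation of a C-vinyl azomethine ylide; without exception they start from an N-methyl azomethine ylide with a CH2 end and a 1-substituted vinyl group on its other carbon, or an azomethine ylide with a CH2 end and a prop-1-en-2-yl group on its other carbon and a carbon group on nitrogen. Measured from the minimum at the reactant end of the path, every barrier here is an electronic energy at ωB97M-V/def2-TZVP//B3LYP-D3(BJ)/def2-SVP in the gas phase. Half of the card's barriers lie under 8.8 kcal/mol, half over it; the middle eight tenths reach from 7.5 kcal/mol to 10.5 kcal/mol. The card's test on itself: each member is left out in turn and given the median of the others; the mean absolute error is 1.0 kcal/mol, and 88% of the estimates lie within two kcal/mol. Estimated from the other members alone, this reaction's barrier is 8.8 kcal/mol. This reaction's own calculation finds a barrier of 8.2 kcal/mol. This barrier lies inside the span in which eight of ten of the card's barriers lie. At 0.6 kcal/mol too high, the estimate's miss is smaller than the card's mean error of 1.0 kcal/mol. At the saddle point, C9-C6: between 2.43 Å and 2.54 Å in eight of ten of the card's reactions, 2.50 Å by the card's estimate, 2.51 Å in the calculation.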